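Look at the two partners as drawn before asking anything else. The first is `C=C/[CH:5]=[N+:6](/C)[CH2-:1]`. C5 carries a vinyl group and one hydrogen, N6 carries a methyl group and the formal positive charge, and C1 is a bare methylene end with the formal negative charge. The second is `C[C:2]#[C:9]CC#N`, an alkyne with a different group on each carbon. C2 carries a methyl group. C9 carries a cyanomethyl group, and its cyano group stands one saturated carbon away from the triple bond.

The two ends of the first partner, C1 and C5, have to reach the two carbons of the alkyne, and there are two ways to pair them up. One pairing is path 2: `C=C/[CH:5]=[N+:6](/C)[CH2-:1].C[C:2]#[C:9]CC#N>>C=C[C@H:5]1[N:6](C)[CH2:1][C:2](C)=[C:9]1CC#N`. Here C5-C9 forms and C1-C2 forms. The other pairing is path 1: `C=C/[CH:5]=[N+:6](/C)[CH2-:1].C[C:2]#[C:9]CC#N>>C=C[C@H:5]1[N:6](C)[CH2:1][C:9](CC#N)=[C:2]1C`. Here C5-C2 forms and C1-C9 forms. On both paths C5-N6 drops to a single bond and C2-C9 drops from a triple to a double bond. In the drawn products N6 carries no formal charge, and the vinyl group and the cyano group come through unchanged. Both product rings have five atoms, and they differ in where the two groups sit. In `C=C[C@@H]1C(CC#N)=C(C)CN1C` the cyanomethyl group is on the ring carbon next to the vinyl-bearing carbon, and the methyl group is on the ring carbon next to the methylene. In `C=C[C@@H]1C(C)=C(CC#N)CN1C` the two groups have changed places.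

The forecaster reasoned that the vinyl group would pull charge away from C5. The forecaster expected the bare C1 to be the stronger giving end of the first partner. It reasoned that the cyanomethyl group would pull on the triple bond and leave C2 as the better receiving carbon. The forecaster judged that C9 would also be the more encumbered carbon. The forecaster thought that pairing C1 with C2 would count for more than the cost of setting the vinyl-bearing C5 beside the cyanomethyl-bearing C9. The forecaster expected that path 2 would have the lower barrier.

Unless the sentence names something else, read every energy as electronic energy at ωB97M-V/def2-TZVP on geometries from B3LYP-D3(BJ)/def2-SVP in the gas phase and every barrier as measured from the separated molecules. The blind forecast that path 2 would have the lower barrier does not hold: the barrier in electronic energy above the separated molecules at ωB97M-V/def2-TZVP//B3LYP-D3(BJ)/def2-SVP in the gas phase on path 1, -0.2 kcal/mol, and that on path 2, -1.0 kcal/mol, are about the same.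

Now follow each path up to its transition state. On both paths the reacting atoms form a ring of five atoms there, with C1, N6 and C5 from the first partner and C2 and C9 from the alkyne. For the progress of each new bond, the bond orders are of Wiberg's kind, in the IAO basis, at B3LYP-D3(BJ)/def2-SVP. Take path 2, with C5-C9 and C1-C2 as its new bonds: C5-C9 has made 17% of its change in bond order at the transition state of path 2, and C1-C2 has made 26% of its change in bond order. Path 1 pairs the atoms the other way round: C5-C2 has made 16% of its change in bond order at the transition state of path 1, and C1-C9 has made 27% of its change in bond order. Read across the two paths, the two paths are about the same in the mean share of their change in bond order that the two forming bonds have made and the synchronicity, all at the transition state. The transition state is early in both paths. What differs between the two transition states is the pairing itself: the cyanomethyl-bearing carbon meets C5 on path 2 and C1 on path 1, and the methyl-bearing carbon meets C1 on path 2 and C5 on path 1.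

Next comes the gap between the two barriers. The barrier in electronic energy above the separated molecules at ωB97M-V/def2-TZVP//B3LYP-D3(BJ)/def2-SVP in the gas phase of path 2 and that of path 1 lie 0.8 kcal/mol apart, which counts as about the same. Path 2 and path 1 lie too close to name a winner.

Now the two ring products. The reaction energy in electronic energy between the separate, relaxed molecules of the two sides at ωB97M-V/def2-TZVP//B3LYP-D3(BJ)/def2-SVP in the gas phase on path 1, -83.8 kcal/mol, and that on path 2, -84.5 kcal/mol, are about the same.

One more pair of barriers remains: the barrier in electronic energy above the separated molecules at B3LYP-D3(BJ)/def2-SVP in the gas phase on path 1, -3.2 kcal/mol, and that on path 2, -3.6 kcal/mol, are about the same.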